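Start with the drawing: `CO[C:2](=[CH2:1])[C:9](OC)=[CH2:5].FC(F)C[CH:7]=[O:3]>>CO[C:2]1=[C:9](OC)[CH2:5][O:3][C@H:7](CC(F)F)[CH2:1]1`. What sits on and next to the reacting atoms? C2 and C9 are neighbours, each carrying a methoxy group, and each is joined to a bare methylene end, C1 on C2 and C5 on C9. In the other molecule, C7 is an aldehyde carbon, double-bonded to O3, and it carries one hydrogen and a methylene that leads on to a carbon bearing two fluorines.

Which bonds change in the drawing? C1-C7 forms and C5-O3 forms, and these new bonds close a ring of six atoms in the product: C1, C2, C9, C5, O3 and C7. C2-C9 rises to a double bond, C1-C2 and C9-C5 each drop to a single bond, and C7-O3 drops to a single bond. The step drawn here, read from left to right, is a hetero-Diels-Alder reaction of a diene with a heterodienophile.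

Where was the geometry found? The saddle point and the minima on both sides were optimised at B3LYP-D3(BJ)/def2-SVP. At the saddle point the reacting atoms form a ring of six atoms, and the transition state is exo. Every other level is a single point on those structures. What barrier does each level give for this one saddle point, what reaction energy goes with it, and how far does each barrier stand from the value at the geometry's own level?

What follows is electronic energy at B3LYP-D3(BJ)/def2-SVP in the gas phase, with each barrier counted from the separated molecules, wherever nothing else is named. The saddle point comes out with a 20.6 kcal/mol barrier in electronic energy above the separated molecules at B3LYP-D3(BJ)/def2-SVP in the gas phase. The first single point yields a 19.0 kcal/mol barrier in electronic energy above the separated molecules at B3LYP-D3(BJ)/6-31G(d)//B3LYP-D3(BJ)/def2-SVP in the gas phase. The second yields a 21.4 kcal/mol barrier in electronic energy above the separated molecules at PBE0-D3(BJ)/def2-TZVP//B3LYP-D3(BJ)/def2-SVP in the gas phase. The third has a 23.9 kcal/mol barrier in electronic energy above the separated molecules at ωB97X-D/def2-SVP//B3LYP-D3(BJ)/def2-SVP in the gas phase. The fourth has a 25.2 kcal/mol barrier in electronic energy above the separated molecules at ωB97X-D/6-311+G(d,p)//B3LYP-D3(BJ)/def2-SVP in the gas phase.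

Where does the product lie against the starting molecules? The calculation has a reaction energy that comes to -22.5 kcal/mol in electronic energy between the separate, relaxed molecules of the two sides at B3LYP-D3(BJ)/def2-SVP in the gas phase. The first two single points yield a reaction energy that comes to -23.2 kcal/mol in electronic energy between the separate, relaxed molecules of the two sides at B3LYP-D3(BJ)/6-31G(d)//B3LYP-D3(BJ)/def2-SVP in the gas phase and a reaction energy that comes to -25.1 kcal/mol in electronic energy between the separate, relaxed molecules of the two sides at PBE0-D3(BJ)/def2-TZVP//B3LYP-D3(BJ)/def2-SVP in the gas phase. The remaining two yield a reaction energy that comes to -27.5 kcal/mol in electronic energy between the separate, relaxed molecules of the two sides at ωB97X-D/def2-SVP//B3LYP-D3(BJ)/def2-SVP in the gas phase and a reaction energy that comes to -22.7 kcal/mol in electronic energy between the separate, relaxed molecules of the two sides at ωB97X-D/6-311+G(d,p)//B3LYP-D3(BJ)/def2-SVP in the gas phase.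

How far, then, does each barrier stand from the one at the geometry's own level? Take the single points in the same sequence. First, with B3LYP-D3(BJ)/def2-SVP as the reference, B3LYP-D3(BJ)/6-31G(d)//B3LYP-D3(BJ)/def2-SVP gives a barrier, counted from the separated molecules, that is 1.6 kcal/mol lower, in electronic energy in the gas phase. Next, with B3LYP-D3(BJ)/def2-SVP as the reference, PBE0-D3(BJ)/def2-TZVP//B3LYP-D3(BJ)/def2-SVP moves the barrier, counted from the separated molecules, by no more than 0.8 kcal/mol, in electronic energy in the gas phase: the two values count as about the same. Then, with B3LYP-D3(BJ)/def2-SVP as the reference, ωB97X-D/def2-SVP//B3LYP-D3(BJ)/def2-SVP gives a barrier, counted from the separated molecules, that is 3.3 kcal/mol higher, in electronic energy in the gas phase. Finally, with B3LYP-D3(BJ)/def2-SVP as the reference, ωB97X-D/6-311+G(d,p)//B3LYP-D3(BJ)/def2-SVP gives a barrier, counted from the separated molecules, that is 4.6 kcal/mol higher, in electronic energy in the gas phase.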